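A: When someone quotes the barrier of this step, what exactly is that number, and from where is it counted?

B: In `C[C:2](=[CH2:6])[C:4](F)=[CH2:3].C1COC([CH:9]=[O:1])O1>>C[C:2]1=[C:4](F)[CH2:3][O:1][C@H:9](C2OCCO2)[CH2:6]1`, the bonds to be made are C6-C9 and C3-O1. The methylene end C6 meets the aldehyde carbon C9, and the methylene end C3 meets the oxygen O1. C2-C4 rises to a double bond. C6-C2 drops to a single bond, C4-C3 drops to a single bond, and C9-O1 drops to a single bond. C2 carries the methyl group, C4 the fluorine, and C9 a five-membered ring with two oxygens. The new ring of the product has six atoms: C2, C4, C3, O1, C9 and C6. As drawn, from left to right, this step is a hetero-Diels-Alder reaction of a diene with a heterodienophile. The transition state is endo, and its reacting atoms form a ring of six.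

Now the open questions. How high does the saddle point stand? Above which starting point? What becomes of that figure when the level of theory or the surroundings change?

We need one convention before any energy: what follows is electronic energy at ωB97M-V/def2-TZVP on geometries from B3LYP-D3(BJ)/def2-SVP in the gas phase, with each barrier counted from the separated molecules, wherever nothing else is named. For this saddle point the calculation finds a barrier that comes to 20.6 kcal/mol above the separated molecules, in electronic energy at ωB97M-V/def2-TZVP//B3LYP-D3(BJ)/def2-SVP in the gas phase. The two partners can also sit together as a complex, the minimum at the reactant end of the path. That second zero carries a barrier that comes to 22.8 kcal/mol above the complex of the two partners, in electronic energy at ωB97M-V/def2-TZVP//B3LYP-D3(BJ)/def2-SVP in the gas phase. How far apart do the two zeros lie at the level of the geometries? Counted from the complex of the two partners the barrier in electronic energy at B3LYP-D3(BJ)/def2-SVP in the gas phase is 5.1 kcal/mol higher than counted from the separated molecules. Keep basis-set superposition in mind: with a double-zeta basis, partners that sit close use each other's basis functions, so the complex and the saddle point both come out a few kcal/mol too low relative to the separated molecules.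

Next, keep the structures fixed and change only the method of the energy. Side by side, one set of structures, the saddle point and the minima on both sides as optimised at B3LYP-D3(BJ)/def2-SVP, gives a barrier in electronic energy above the separated molecules in the gas phase of 13.3 kcal/mol at B3LYP-D3(BJ)/def2-SVP, 19.0 kcal/mol at B3LYP-D3(BJ)/def2-TZVP, 16.6 kcal/mol at M06-2X/6-31G(d), 19.5 kcal/mol at ωB97X-D/6-311+G(d,p) and 20.6 kcal/mol at ωB97M-V/def2-TZVP. Each of these can also be read as a shift from the level of the geometries. For the first, in electronic energy in the gas phase, the change from B3LYP-D3(BJ)/def2-SVP to B3LYP-D3(BJ)/def2-TZVP//B3LYP-D3(BJ)/def2-SVP raises the barrier, counted from the separated molecules, by 5.7 kcal/mol. For the second, in electronic energy in the gas phase, the change from B3LYP-D3(BJ)/def2-SVP to M06-2X/6-31G(d)//B3LYP-D3(BJ)/def2-SVP raises the barrier, counted from the separated molecules, by 3.3 kcal/mol. For the third, in electronic energy in the gas phase, the change from B3LYP-D3(BJ)/def2-SVP to ωB97X-D/6-311+G(d,p)//B3LYP-D3(BJ)/def2-SVP raises the barrier, counted from the separated molecules, by 6.2 kcal/mol.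

The surroundings come last, as a continuum placed around the molecules. With the first model, going from the gas phase to a conductor-like polarizable continuum model of acetonitrile at B3LYP-D3(BJ)/def2-SVP, in electronic energy, raises the barrier, counted from the separated molecules, by 1.5 kcal/mol. With the second, going from the gas phase to the SMD (solvation model based on density) continuum model of acetonitrile at B3LYP-D3(BJ)/def2-SVP, in electronic energy, moves the barrier, counted from the separated molecules, by 1.0 kcal/mol: the two values count as about the same. Turning to the other solvent, going from the gas phase to a conductor-like polarizable continuum model of toluene at B3LYP-D3(BJ)/def2-SVP, in electronic energy, moves the barrier, counted from the separated molecules, by 0.9 kcal/mol: the two values count as about the same. Finally, going from the gas phase to the SMD (solvation model based on density) continuum model of toluene at B3LYP-D3(BJ)/def2-SVP, in electronic energy, moves the barrier, counted from the separated molecules, by 0.7 kcal/mol: the two values count as about the same.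

Where does the step lead? The path ends with a -23.3 kcal/mol reaction energy between the minima at the two ends of the path, in electronic energy at B3LYP-D3(BJ)/def2-SVP in the gas phase. It also shows a -24.4 kcal/mol reaction energy between the minima at the two ends of the path, in electronic energy at ωB97M-V/def2-TZVP//B3LYP-D3(BJ)/def2-SVP in the gas phase.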